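At the reactant end of the path stands a closed four-membered ring, `CC(=O)c1ccc([C:3]2=[CH:5][C:1](=O)[CH2:8]2)cc1`. C1, C5, C3 and C8 are the four ring carbons, in that order around the ring. C1 carries the ring's carbonyl oxygen, C5 one hydrogen and C8 two hydrogens. C3 carries a benzene ring, and an acetyl group sits para to it on that benzene ring. The ring double bond joins C3 and C5, and a single bond closes the ring between C1 and C8. Every one of these bonds is still in place here.

The step as drawn is `CC(=O)c1ccc([C:3]2=[CH:5][C:1](=O)[CH2:8]2)cc1>>CC(=O)c1ccc([C:3]([CH:5]=[C:1]=O)=[CH2:8])cc1`. As drawn, from left to right, this step is an electrocyclic ring opening of a cyclobutenone to a vinylketene. On the right-hand side the four-membered ring is gone. C1-C8 breaks. C1-C5 rises to a double bond, so C1 ends up in the ketene unit with its oxygen. C3-C8 rises to a double bond, which turns C8 into a methylene end, and C5-C3 drops to a single bond. The four carbons now form an open chain, with C5 and C3 in the middle of it. The benzene ring and the acetyl group are drawn alike on both sides. What a chemist wants from this is the cost of opening the ring and the place on the path where C1-C8 gives way.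

A word on bookkeeping: barriers are counted from the minimum at the reactant end of the path; unless something else is named they are given in electronic energy, in the gas phase, at B3LYP-D3(BJ)/def2-SVP. Also, by bond order is meant the Wiberg bond order in the IAO basis, by charge the IAO charge. The path has a single stage.

Look at C1-C8 in the calculation: 6% of the way along the stretch of the path in which the bonds change the electronic energy at B3LYP-D3(BJ)/def2-SVP in the gas phase lies 9.1 kcal/mol above the minimum at the reactant end of the path; C1-C8 measures 1.69 Å (bond order 0.85). At what place on the path does C1-C8 reach the midpoint of its change? C1-C8 has made half of its change by 51% of the stretch of the path in which the bonds change. Where does the transition state lie? The transition state comes at 55% of that stretch. How far has the breaking bond come at that transition state? At the transition state the breaking bond stands at 56% of its change in bond order; under 40% counts as early and over 60% as late, so it is central; the per cent of the stretch measures something else, the place on the way. And how high does the transition state stand? In the calculation the step faces a 25.3 kcal/mol barrier at B3LYP-D3(BJ)/def2-SVP in the gas phase, in electronic energy, above the minimum at the reactant end of the path. Beside it stands a 27.8 kcal/mol barrier at ωB97M-V/def2-TZVP//B3LYP-D3(BJ)/def2-SVP in the gas phase, in electronic energy, above the minimum at the reactant end of the path.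

Look at C1-C8 again on the other side of the transition state: 98% of the way along the stretch of the path in which the bonds change the electronic energy at B3LYP-D3(BJ)/def2-SVP in the gas phase lies 12.4 kcal/mol above the minimum at the reactant end of the path; C1-C8 measures 2.45 Å (bond order 0.11). The point at 98% of that stretch is not the path's end: its energy stands 11.3 kcal/mol above the minimum at the product end of the path. The step carries a reaction energy of 1.1 kcal/mol at B3LYP-D3(BJ)/def2-SVP in the gas phase, in electronic energy, between the minima at the two ends of the path.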